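`C[C:5]1=[C:2](c2ccc(C#N)cc2)[CH2:9][N:4]=[N:8][CH2:6]1>>C[C:5]([C:2](c1ccc(C#N)cc1)=[CH2:9])=[CH2:6].[N:4]#[N:8]`

`C[C:5]1=[C:2](F)[CH2:9][N:4]=[N:8][CH2:6]1>>C[C:5]([C:2](F)=[CH2:9])=[CH2:6].[N:4]#[N:8]`

Each of the two reactions drawn here, read from left to right, is a retro-Diels-Alder loss of dinitrogen from a 3,6-dihydropyridazine to a diene.

The single change between the two structures is the group on C2: a 4-cyanophenyl ring in the 4-cyanophenyl member, a fluorine atom in the fluoro member. Each reactant is a six-membered ring with two adjacent nitrogen atoms. Going round it, C5 is double-bonded to C2, C2 is singly bonded to the methylene carbon C9, and C9 is singly bonded to N4. N4 is double-bonded to N8, N8 is singly bonded to the methylene carbon C6, and C6 is bonded back to C5. A methyl group stands on C5 in both members.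

Two bonds break, C9-N4 and C6-N8, one on each side of the nitrogen pair, and no bond forms between atoms that were unbonded. In the same step C2-C5 drops to a single bond, C9-C2 rises to a double bond, and so does C5-C6. N4-N8 goes from double to triple.

The changed group stands on C2, which loses none of its neighbours. C2 is next to C9, one of the two carbons that loses its bond to nitrogen. In the fluoro member the fluorine is bonded directly to C2. In the 4-cyanophenyl member a ring carbon is bonded to C2, and the cyano group stands further off, at the opposite corner of that ring.

The products are dinitrogen, from N4 and N8, and a diene with its double bonds at C9-C2 and C5-C6, the methyl group on C5 and the changed group on C2.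

All barriers here come from one level, B3LYP-D3(BJ)/def2-SVP, in the gas phase; both members' barriers are counted from the reactant at its lowest located minimum; two barriers that lie 1.0 kcal/mol or less apart count as too close to call; each structure is optimised at B3LYP-D3(BJ)/def2-SVP, and the harmonic frequencies are computed on it at the same level; 298.15 K and 1 atm, ideal gas, are the conditions of the free energies.

In electronic energy the barrier is 11.4 kcal/mol for the 4-cyanophenyl member and 10.7 kcal/mol for the fluoro member; the gap, 0.7 kcal/mol, is too close to call.

For the 4-cyanophenyl member the barrier in free energy is 9.6 kcal/mol, for the fluoro member it is 8.1 kcal/mol: the two lie 1.5 kcal/mol apart, and the fluoro member has the lower barrier.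

The 4-cyanophenyl member's barrier moves by -1.8 kcal/mol from electronic energy to free energy, the fluoro member's by -2.6 kcal/mol: the gap (the fluoro member's barrier less the 4-cyanophenyl member's) goes from -0.7 kcal/mol to -1.5 kcal/mol and so moves by 0.8 kcal/mol.

Over 315 counted pairs, made of 253 reactions of this class, 1.8 kcal/mol is the median size of a barrier's move and 0.4 kcal/mol that of a gap's; eight of ten gaps move by 0.7 kcal/mol or less; among the 144 pairs with a called gap in electronic energy the order is the same in free energy for 120, the other way round for none and too close to call for 24; the count holds this pair too.

As for a further pair of this class, the gap in free energy is usually found within 0.7 kcal/mol of the gap in electronic energy; against a gap's 0.4 kcal/mol, a barrier's own median move is 1.8 kcal/mol: twice as much or more; these numbers are on the change of the kind of energy alone, not on how true the harmonic treatment is.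

Worked on this pair: a move of 0.8 kcal/mol, beyond the 0.7 kcal/mol that eight of ten keep; too close to call in electronic energy, the pair's order is called in free energy: the fluoro member has the lower barrier.

How often such an estimate holds was counted on some computed cases of the class; for further cases it may hold less often.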